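`[C-:1]#[O+:8].C[CH:2](C)/[CH:7]=[CH:5]\N`

Let us start with the bonds that have to be made and broken. C7-C1 forms, C5-C2 forms, and C2-C7 breaks. We write the two reactants side by side: `[C-:1]#[O+:8]` and `C[CH:2](C)/[CH:7]=[CH:5]\N`. In the enamine, C7 and C5 are the two alkene carbons; C7 carries the isopropyl group through its methine carbon C2, and C5 carries the amino group. The product is `C[CH:2](C)[CH:5](N)[CH:7]=[C:1]=[O:8]`.

We read the product against the reactants, atom by atom. The carbon of carbon monoxide, C1, is now joined to C7, and the oxygen O8 still sits on C1, so C7, C1 and O8 make up a ketene unit. The isopropyl carbon C2 has left C7 and is now attached to C5, the carbon that also bears the amino group. C5-C7 drops to a single bond, and C1-O8 drops from a triple to a double bond. In the drawings, then, carbon monoxide takes the place of the isopropyl group on C7, and the isopropyl group moves over to the neighbouring carbon.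

That leaves us with questions. Does all of this happen in a single pass over one saddle point, or is there a stop on the way? Where along the path does the transition state lie? How high is the climb? And what do the three bonds look like at chosen places along the way?

Two conventions go on the board. For the bonds, by bond order is meant the Wiberg bond order in the IAO basis, by charge the IAO charge. For the energies, what follows is electronic energy at B3LYP-D3(BJ)/def2-SVP in the gas phase wherever nothing else is named, with each barrier counted from the complex of the two partners.

On the shape of the path, the calculation finds that the path runs in one stage.

Now we walk along it from the reactant end. The things to watch are the distance from C1 to C7, and the position of C2 between its old partner and its new one. We stop in the middle of the walk: 50% into the stretch of the path in which the bonds change, the electronic energy at B3LYP-D3(BJ)/def2-SVP in the gas phase stands at 75.6 kcal/mol above the complex of the two partners; C7-C1 is 1.66 Å long (bond order 0.88), C5-C2 is 2.14 Å long (0.21), C2-C7 is 1.79 Å long (0.69).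

Where is the top? In the computed path the transition state comes at 60% of the stretch of the path in which the bonds change, and judged by how far the bond changes have come, the transition state is central. The height of the saddle point comes out as a barrier of 79.8 kcal/mol in electronic energy above the complex of the two partners at B3LYP-D3(BJ)/def2-SVP in the gas phase. A single-point energy on the same geometry gives a barrier of 87.0 kcal/mol in electronic energy above the complex of the two partners at ωB97M-V/def2-TZVP//B3LYP-D3(BJ)/def2-SVP in the gas phase.

How does each bond pace itself along the way? For the bond to carbon monoxide, C7-C1 reaches half of its change at 50% of the stretch of the path in which the bonds change. For the bond that the isopropyl carbon gives up, C2-C7 reaches half of its change at 59% of that stretch. For the bond it takes on, C5-C2 reaches half of its change at 72% of that stretch.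

What remains is the far side of the saddle point. There we look once again at the ketene end of the molecule and at where the wandering carbon C2 now stands between the two former alkene carbons. Close to the product end of the walk we find this: 98% into the stretch of the path in which the bonds change, the electronic energy at B3LYP-D3(BJ)/def2-SVP in the gas phase stands at 39.2 kcal/mol above the complex of the two partners; C7-C1 is 1.32 Å long (bond order 1.72), C5-C2 is 1.84 Å long (0.80), C2-C7 is 2.33 Å long (0.02).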